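`O=[C:9]1[CH2:7][C@@:6](c2ccncc2)(C(F)(F)F)[O:4]1`

Which bonds of the ring in the reactant change in this step, and where do its atoms end up? As drawn, C6 carries a trifluoromethyl group and a pyridine ring joined through the carbon opposite the ring nitrogen, its neighbour C7 is a methylene carbon with two hydrogens, and C9 carries a doubly bonded oxygen, in the reaction `O=[C:9]1[CH2:7][C@@:6](c2ccncc2)(C(F)(F)F)[O:4]1>>O=[C:9]=[O:4].FC(F)(F)[C:6](c1ccncc1)=[CH2:7]`. The step drawn here, read from left to right, is a loss of carbon dioxide from a beta-lactone ([2+2] cycloreversion to an alkene).

The left side is a single molecule with a ring of four atoms: O4, C9, C7 and C6, with C6 joined back to O4. O4 is the ring oxygen, singly bonded to C9 and to C6, and C9 with its outer oxygen is the carbonyl group of the ester link. C6 has four different neighbours, namely O4, C7, the trifluoromethyl carbon and the pyridine carbon, and the drawing marks it as a stereocentre. The right side holds two separate molecules. One is carbon dioxide, with C9 at its centre between O4 and the outer oxygen of the reactant. The other is an alkene built on C7 and C6; C6 has three neighbours there, and the drawing marks no stereocentre. Two bonds break: C7-C9, the ring bond between the methylene carbon and the carbonyl carbon, and C6-O4, the ring bond between the oxygen and the carbon bearing the two substituents. No pair of atoms that stands apart in the reactant is newly bonded on the product side. C7-C6 rises to a double bond, and O4-C9 rises to a double bond.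

One set of geometries, optimised at B3LYP-D3(BJ)/def2-SVP, serves both levels; electronic energies in the gas phase are used throughout; by reaction energy is meant the difference between the separate, relaxed molecules of the two sides. For this step the calculation gives a reaction energy of -10.7 kcal/mol at B3LYP-D3(BJ)/def2-SVP and of -9.7 kcal/mol at ωB97M-V/def2-TZVP; the shift is +1.0 kcal/mol. For this class (172 counted steps), the median shift is +1.2 kcal/mol, with eight of ten between +0.3 kcal/mol and +1.7 kcal/mol; this step is among those counted and lies inside that span. As to a further step of the class, the class's rule gives that step's reaction energy at ωB97M-V/def2-TZVP as the one at B3LYP-D3(BJ)/def2-SVP plus 1.2 kcal/mol, with a margin of 0.9 kcal/mol (how far that span reaches from its median); the margin tells how well the one level can stand in for the other in this class, not how accurate either is. Worked on this step, -10.7 kcal/mol plus 1.2 kcal/mol makes -9.5 kcal/mol; at ωB97M-V/def2-TZVP the calculation gives -9.7 kcal/mol, a gap of 0.2 kcal/mol, inside the margin.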